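In `CC(=O)c1ccc([C:1](=O)[O:5]/[CH:7]=[N:8]/C)cc1>>CC(=O)c1ccc([C:1](=O)[N:8](C)[CH:7]=[O:5])cc1`, N8-C1 has to form and O5-C1 has to break. Those are the only two bonds made or lost outright. Read the left side, `C/[N:8]=[CH:7]/[O:5][C:1](=O)c1ccc(C(C)=O)cc1`, from the ring outward. The benzene ring carries an acetyl group at one end and the carbonyl carbon C1 at the opposite end. C1 holds its own carbonyl oxygen and a single bond to O5. O5 leads on to C7, a carbon with one hydrogen, and C7 carries a double bond to N8. N8 bears a methyl group and a lone pair.

Now the right side, `CC(=O)c1ccc([C:1](=O)[N:8](C)[CH:7]=[O:5])cc1`. N8 has three single bonds, to the methyl group, to C1 and to C7. C7 still has its hydrogen, and O5 is now its carbonyl oxygen. C1 keeps the ring and its own carbonyl oxygen. Two carbonyl groups now stand on one nitrogen, and that makes the product an imide. Put shortly, the acyl group passes from oxygen to nitrogen, and the carbon with the single hydrogen trades its double bond to nitrogen for a double bond to oxygen. All of this takes place along the chain C1, O5, C7, N8, inside one molecule, so no second reactant is needed. How high is the pass between these two structures?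

No structure was relaxed in a solvent: each number there rests on single points at the gas-phase geometries and is set against the gas phase; energies are electronic, at B3LYP-D3(BJ)/def2-SVP, the barrier counted from the minimum at the reactant end of the path; 0.5 kcal/mol or less counts as about the same. For this shift of the acyl group, the calculation finds a barrier of 20.7 kcal/mol in the gas phase. The methyl group stays on N8 on both sides of the step. In the conductor-like model acetonitrile lowers the barrier by 0.9 kcal/mol and toluene lowers it by 0.5 kcal/mol: the second counts as about the same as in the gas phase. In SMD acetonitrile lowers the barrier by 0.9 kcal/mol and toluene lowers it by 1.0 kcal/mol. C7 keeps its one hydrogen on both sides as well. Which of the two continuum models is used, the conductor-like one or SMD, moves the barrier by no more than 0.5 kcal/mol for either solvent. The ring and its acetyl group are the same on both sides as drawn. By charge is meant the IAO charge. The labelled atoms are the acyl carbon C1, the oxygen O5 that ends up on the formyl carbon, that formyl carbon C7, and the nitrogen N8: N8-C1 forms, O5-C1 breaks, C7-O5 rises to a double bond and C7-N8 drops to a single bond. The labelled atoms bear about as much charge, whatever its sign, at the transition state as at the reactant end of the path. Of every 100 steps computed alike whose labelled atoms bear about as much charge, signs aside, at the transition state, acetonitrile in the conductor-like model lowers the barrier in 46, leaves it about the same in 36 and raises it in 18: this step is one of the 46 with the lower barrier; in SMD acetonitrile lowers this step's barrier.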